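`[H]/[N:8]=[CH:9]\C.C=[C:1](C)[CH:4](C)[OH:3]`

How high is the barrier of this step, and how much does that number differ from one level of theory to another?

Begin with the ring of six reacting atoms at the saddle point, C1, C4, O3, H3, N8 and C9, in the reaction `[H]/[N:8]=[CH:9]\C.C=[C:1](C)[CH:4](C)[OH:3]>>C[CH:4]=[O:3].C=[C:1](C)[CH:9](C)[NH2:8]`. Take the left side slowly. In the alcohol, C4 bears a methyl group and the oxygen O3, and O3 carries H3. C4 is joined to C1, which bears a methyl group and a methylene end. In the partner, C9 is double-bonded to N8; C9 bears a methyl group, and N8 carries a hydrogen of its own.

Now compare the right side. Two bonds form and two break: C1-C9 forms, H3-N8 forms, C4-C1 breaks and O3-H3 breaks. C4-O3 rises to a double bond, and C9-N8 drops to a single bond. C1 ends up on C9, with its methyl group and methylene end still in place, and H3 ends up on N8.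

The saddle point and the minima on both sides were optimised at B3LYP-D3(BJ)/def2-SVP, and each other level is a single point on those geometries. Three questions are open. How high does the saddle point lie? Does the reaction release energy or cost it? And how far apart do the levels put the barrier?

Take the height of the saddle point. Barriers are counted from the separated molecules; unless something else is named they are given in electronic energy, in the gas phase, at B3LYP-D3(BJ)/def2-SVP. For this step the calculation gives a 40.5 kcal/mol barrier in electronic energy above the separated molecules at B3LYP-D3(BJ)/def2-SVP in the gas phase. Next comes a 51.0 kcal/mol barrier in electronic energy above the separated molecules at M06-2X/def2-TZVP//B3LYP-D3(BJ)/def2-SVP in the gas phase. The third level brings a 51.6 kcal/mol barrier in electronic energy above the separated molecules at ωB97M-V/def2-TZVP//B3LYP-D3(BJ)/def2-SVP in the gas phase.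

Now turn to the two sides of the reaction, each molecule taken apart from its partner. The calculation arrives at a reaction energy in electronic energy between the separate, relaxed molecules of the two sides at B3LYP-D3(BJ)/def2-SVP in the gas phase that comes to -6.9 kcal/mol. Next comes a reaction energy in electronic energy between the separate, relaxed molecules of the two sides at M06-2X/def2-TZVP//B3LYP-D3(BJ)/def2-SVP in the gas phase that comes to -4.8 kcal/mol. The third level brings a reaction energy in electronic energy between the separate, relaxed molecules of the two sides at ωB97M-V/def2-TZVP//B3LYP-D3(BJ)/def2-SVP in the gas phase that comes to -5.7 kcal/mol.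

That leaves the last question, and we take the levels in the same order. Going from B3LYP-D3(BJ)/def2-SVP to M06-2X/def2-TZVP//B3LYP-D3(BJ)/def2-SVP, in electronic energy in the gas phase, raises the barrier, counted from the separated molecules, by 10.6 kcal/mol. For the third level, going from B3LYP-D3(BJ)/def2-SVP to ωB97M-V/def2-TZVP//B3LYP-D3(BJ)/def2-SVP, in electronic energy in the gas phase, raises the barrier, counted from the separated molecules, by 11.2 kcal/mol.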